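Start with the drawing, `C[C@@H]1[C@@H](C=O)[C@@:9]2(C)[N:7]=[CH:6][C@@H:8]1[N:3]=[N:5]2>>C[C@@H]1[C@@H](C=O)[C:9](C)=[N:7][CH:6]=[CH:8]1.[N:3]#[N:5]`, and read the left side. C9 carries a methyl group, and its carbon neighbour in the ring carries the aldehyde group. C8 carries a hydrogen, and its carbon neighbour carries the other methyl group. C6 has a hydrogen as well and is bonded to both N7 and C8. N3, N5 and N7 carry no substituents.

The skeleton is a bicycle. C9 and C8 are the two junction atoms, and three bridges of two atoms each run between them: N5 and N3, N7 and C6, and the two carbons with the aldehyde and methyl groups. That gives three six-membered rings as drawn. The nitrogen bridge holds a double bond, the N7 and C6 bridge holds a double bond, and the carbon bridge holds only single bonds.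

Now the right side. N3 and N5 stand apart as dinitrogen, `[N:3]#[N:5]`, and what remains is one six-membered ring, `C[C:9]1=[N:7][CH:6]=[CH:8][C@H](C)[C@H]1C=O`. Two bonds must break, C9-N5 and N3-C8. C9-N7 rises to a double bond, and so does C8-C6, while C6-N7 drops to a single bond. N5-N3 rises to a triple bond. Walk around the ring C9, N5, N3, C8, C6, N7 as drawn and every one of its six bonds is on that list. The carbon bridge keeps all its bonds, along with the aldehyde group and both methyl groups.

So the question for this step is how high its saddle point stands.

Each number in a solvent rests on single points at the gas-phase geometries, in electronic energy at B3LYP-D3(BJ)/def2-SVP, and is set against the gas phase; the barrier is counted from the minimum at the reactant end of the path; up to 0.5 kcal/mol counts as about the same. The calculation finds a barrier of 7.3 kcal/mol in the gas phase for this loss of dinitrogen. The conductor-like model raises the barrier by 1.6 kcal/mol in acetonitrile and raises it by 0.9 kcal/mol in toluene. SMD raises the barrier by 2.1 kcal/mol in acetonitrile and raises it by 1.0 kcal/mol in toluene. For each solvent the two continuum models, the conductor-like one and SMD, give barriers within 0.5 kcal/mol of each other. The charges are IAO charges. The labelled atoms as drawn are the ring atoms C9, N5, N3, C8, C6 and N7, where C9-N5 and N3-C8 break, C9-N7 and C8-C6 rise to double bonds, C6-N7 drops to a single bond and N5-N3 rises to a triple bond. At the transition state the labelled atoms bear about as much charge, signs aside, as at the reactant end of the path. In every 100 steps computed alike whose labelled atoms bear about as much charge, signs aside, at the transition state, acetonitrile in the conductor-like model lowers the barrier in 51, raises it in 16 and leaves it about the same in 33: this step belongs to the 16 with the higher barrier; in SMD acetonitrile raises this step's barrier.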